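`CCO[c:2]1[n:5][n:11][cH:7][n:3][n:1]1.[CH:6]#[CH:9]`

An ethoxy group sits on C2 of the six-membered ring of `CCO[c:2]1[n:5][n:11][cH:7][n:3][n:1]1`, and C7, across the ring, carries one hydrogen. Beside C2 stand the ring nitrogens N1 and N5; beside C7 stand N3 and N11. The partner `[CH:6]#[CH:9]` carries one hydrogen on each of C6 and C9. The reaction as drawn is `CCO[c:2]1[n:5][n:11][cH:7][n:3][n:1]1.[CH:6]#[CH:9]>>CCO[C@:2]12[N:5]=[N:11][C@H:7]([N:3]=[N:1]1)[CH:9]=[CH:6]2`.

As drawn, from left to right, this step is a Diels-Alder reaction of an azine with an alkyne.

Which bonds change? C2-C6 forms and C7-C9 forms. N1-N3 gains double-bond character, and so does N5-N11. In the drawn product three bridges of two atoms each link C2 and C7: N1 and N3, N5 and N11, C6 and C9.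

How high is the barrier, and how much energy should the step release? The forecaster reasoned that acetylene was a poor partner for want of an activating group. It reasoned that the ethoxy group would donate into the ring and make it somewhat less electrophilic. The forecaster judged that a benchmark of the unsubstituted ring with a simple alkene would need an upward correction for both. For the energy of the step, the forecaster judged that the ring would give up only a small stabilisation. Two new carbon-carbon bonds and the change from triple to double bond were expected to pay strongly. The new bicyclic framework with its two azo bridges was expected to cost something in return. It concluded that the step should be clearly favourable but less so than the hydrocarbon analogue with acetylene.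

Now the numbers: here the level is ωB97M-V/def2-TZVP//B3LYP-D3(BJ)/def2-SVP in the gas phase, energies are told in electronic energy and a barrier is measured from the separated molecules, save where something else is named. The calculation arrives at a 20.2 kcal/mol barrier at ωB97M-V/def2-TZVP//B3LYP-D3(BJ)/def2-SVP in the gas phase, in electronic energy, above the separated molecules. The blind forecast of 17.0 kcal/mol for the barrier in electronic energy above the separated molecules at ωB97M-V/def2-TZVP//B3LYP-D3(BJ)/def2-SVP in the gas phase proved 3.2 kcal/mol too low.

Does the kind of energy matter? Zero-point energy is the vibrational energy that a molecule keeps even at absolute zero. With that term included, the saddle point stands at a 21.4 kcal/mol barrier at ωB97M-V/def2-TZVP//B3LYP-D3(BJ)/def2-SVP in the gas phase, in electronic energy with zero-point energy, above the separated molecules. Enthalpy brings a 20.2 kcal/mol barrier at ωB97M-V/def2-TZVP//B3LYP-D3(BJ)/def2-SVP in the gas phase, in enthalpy, above the separated molecules. Free energy brings a 32.3 kcal/mol barrier at ωB97M-V/def2-TZVP//B3LYP-D3(BJ)/def2-SVP in the gas phase, in free energy (harmonic, 1 atm), above the separated molecules. A different treatment of the low modes yields a 32.3 kcal/mol barrier at ωB97M-V/def2-TZVP//B3LYP-D3(BJ)/def2-SVP in the gas phase, in free energy (low modes after Grimme, 1 atm), above the separated molecules. A change of standard state yields a 30.4 kcal/mol barrier at ωB97M-V/def2-TZVP//B3LYP-D3(BJ)/def2-SVP in the gas phase, in free energy (harmonic, 1 M), above the separated molecules. Both changes at once yield a 30.4 kcal/mol barrier at ωB97M-V/def2-TZVP//B3LYP-D3(BJ)/def2-SVP in the gas phase, in free energy (low modes after Grimme, 1 M), above the separated molecules.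

What do other levels make of the same geometries? The barrier in electronic energy above the separated molecules in the gas phase, always with the saddle point and the minima on both sides as optimised at B3LYP-D3(BJ)/def2-SVP, comes to 16.2 kcal/mol at B3LYP-D3(BJ)/def2-SVP, 18.4 kcal/mol at M06-2X/6-311+G(d,p), 15.9 kcal/mol at M06-2X/6-31G(d), 19.4 kcal/mol at ωB97X-D/def2-SVP and 20.2 kcal/mol at ωB97M-V/def2-TZVP. In electronic energy in the gas phase, the change from B3LYP-D3(BJ)/def2-SVP to M06-2X/6-31G(d)//B3LYP-D3(BJ)/def2-SVP moves the barrier, counted from the separated molecules, by 0.3 kcal/mol: the two values count as about the same. In electronic energy in the gas phase, the change from B3LYP-D3(BJ)/def2-SVP to M06-2X/6-311+G(d,p)//B3LYP-D3(BJ)/def2-SVP raises the barrier, counted from the separated molecules, by 2.2 kcal/mol. In electronic energy in the gas phase, the change from B3LYP-D3(BJ)/def2-SVP to ωB97X-D/def2-SVP//B3LYP-D3(BJ)/def2-SVP raises the barrier, counted from the separated molecules, by 3.2 kcal/mol.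

Continuum solvent comes last. Going from the gas phase to a conductor-like polarizable continuum model of toluene at B3LYP-D3(BJ)/def2-SVP, in electronic energy, moves the barrier, counted from the separated molecules, by 0.6 kcal/mol: the two values count as about the same. Going from the gas phase to the SMD (solvation model based on density) continuum model of toluene at B3LYP-D3(BJ)/def2-SVP, in electronic energy, raises the barrier, counted from the separated molecules, by 2.5 kcal/mol. Going from the gas phase to a conductor-like polarizable continuum model of acetonitrile at B3LYP-D3(BJ)/def2-SVP, in electronic energy, moves the barrier, counted from the separated molecules, by 0.7 kcal/mol: the two values count as about the same. Going from the gas phase to the SMD (solvation model based on density) continuum model of acetonitrile at B3LYP-D3(BJ)/def2-SVP, in electronic energy, raises the barrier, counted from the separated molecules, by 2.0 kcal/mol.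

Where does the step lead? The path has a reaction energy of -29.3 kcal/mol at ωB97M-V/def2-TZVP//B3LYP-D3(BJ)/def2-SVP in the gas phase, in electronic energy, between the minima at the two ends of the path. It also shows a reaction energy of -28.3 kcal/mol at B3LYP-D3(BJ)/def2-SVP in the gas phase, in electronic energy, between the minima at the two ends of the path. The step delivers a reaction energy of -36.0 kcal/mol at ωB97M-V/def2-TZVP//B3LYP-D3(BJ)/def2-SVP in the gas phase, in electronic energy, between the separate, relaxed molecules of the two sides. The blind forecast of -33.0 kcal/mol for the reaction energy in electronic energy between the separate, relaxed molecules of the two sides at ωB97M-V/def2-TZVP//B3LYP-D3(BJ)/def2-SVP in the gas phase proved 3.0 kcal/mol too high.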